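The structures of this case can be read directly, and they carry most of what can be said before any energy enters. In `CC(C)C[CH2:3][C:6]Cl>>CC(C)C/[CH:3]=[CH:6]/Cl` the reacting atoms are two neighbouring carbons. C6 carries the chlorine atom and no hydrogen, and C3 is its only carbon neighbour. C3 carries two hydrogens, one of them H3, and the isobutyl group. As drawn, from left to right, this step is a 1,2-shift of hydrogen in a singlet carbene. H3 travels from C3 to C6: the H3-C3 bond breaks, the H3-C6 bond forms, and C3-C6 rises to a double bond. In the product, C6 bears the chlorine and the former H3, while C3 bears its remaining hydrogen and the isobutyl group.

The drawings leave several questions open. How high is the saddle point between these two structures? Does that figure stay put when the method for the energy changes on the same geometries? What becomes of it when the surrounding medium changes? And where does the step end in energy?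

Any barrier quoted needs its terms named: unless the sentence names something else, read every energy as electronic energy at ωB97M-V/def2-TZVP on geometries from B3LYP-D3(BJ)/def2-SVP in the gas phase and every barrier as measured from the reactant at its lowest located minimum. The calculation for this saddle point gives a barrier that comes to 7.7 kcal/mol above the reactant at its lowest located minimum, in electronic energy at ωB97M-V/def2-TZVP//B3LYP-D3(BJ)/def2-SVP in the gas phase.

That is one correct number among several for one and the same saddle point. The first variation leaves the geometries in place and changes the method. On the geometries optimised at B3LYP-D3(BJ)/def2-SVP, the saddle point's and those of the minima on both sides, the barrier in electronic energy above the reactant at its lowest located minimum in the gas phase comes to 9.6 kcal/mol at B3LYP-D3(BJ)/def2-SVP, 8.6 kcal/mol at B3LYP/6-31G(d), 7.3 kcal/mol at M06-2X/def2-TZVP, 7.4 kcal/mol at PBE0-D3(BJ)/def2-SVP and 7.7 kcal/mol at ωB97M-V/def2-TZVP. Each value can then be set against the level that supplied the geometries. For the first comparison, in electronic energy in the gas phase, the change from B3LYP-D3(BJ)/def2-SVP to B3LYP/6-31G(d)//B3LYP-D3(BJ)/def2-SVP moves the barrier, counted from the reactant at its lowest located minimum, by 1.0 kcal/mol: the two values count as about the same. For the second, in electronic energy in the gas phase, the change from B3LYP-D3(BJ)/def2-SVP to M06-2X/def2-TZVP//B3LYP-D3(BJ)/def2-SVP lowers the barrier, counted from the reactant at its lowest located minimum, by 2.3 kcal/mol. For the third, in electronic energy in the gas phase, the change from B3LYP-D3(BJ)/def2-SVP to PBE0-D3(BJ)/def2-SVP//B3LYP-D3(BJ)/def2-SVP lowers the barrier, counted from the reactant at its lowest located minimum, by 2.2 kcal/mol.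

The medium comes last, with two continuum treatments for each of two solvents. For the first solvent, at B3LYP-D3(BJ)/def2-SVP, in electronic energy, a conductor-like polarizable continuum model of toluene in place of the gas phase lowers the barrier, counted from the reactant at its lowest located minimum, by 1.1 kcal/mol, and at B3LYP-D3(BJ)/def2-SVP, in electronic energy, the SMD (solvation model based on density) continuum model of toluene in place of the gas phase lowers the barrier, counted from the reactant at its lowest located minimum, by 1.5 kcal/mol. For the second solvent, at B3LYP-D3(BJ)/def2-SVP, in electronic energy, a conductor-like polarizable continuum model of acetonitrile in place of the gas phase lowers the barrier, counted from the reactant at its lowest located minimum, by 2.1 kcal/mol, and at B3LYP-D3(BJ)/def2-SVP, in electronic energy, the SMD (solvation model based on density) continuum model of acetonitrile in place of the gas phase lowers the barrier, counted from the reactant at its lowest located minimum, by 2.9 kcal/mol.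

There remains the end of the path, the alkene `CC(C)C/C=C/Cl`. The step closes with a -58.8 kcal/mol reaction energy between the minima at the two ends of the path, in electronic energy at ωB97M-V/def2-TZVP//B3LYP-D3(BJ)/def2-SVP in the gas phase. The calculation also returns a -61.9 kcal/mol reaction energy between the minima at the two ends of the path, in electronic energy at B3LYP-D3(BJ)/def2-SVP in the gas phase.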